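A forecaster given only the two structures would look first at the boron atom on the five-membered ring. The step is drawn as `CO[B:4](OC)[C@@H:2]1[CH:8]=[CH:3][C:7](C2CC2)=[CH:5]1>>CO[B:4](OC)[C@H:8]1[CH:2]=[CH:5][C:7](C2CC2)=[CH:3]1`. As drawn, from left to right, this step is a [1,5]-sigmatropic shift of a boryl group around a cyclopentadiene ring. The two sides of this step are mirror images of one molecule, which a drawing without stereo marks does not show: the step is degenerate.

The drawing can be read atom by atom. The ring consists of C2, C8, C3, C7 and C5, and C7 carries the cyclopropyl group. B4 carries two methoxy groups. On the left B4 stands on C2, and the ring's double bonds are C8-C3 and C7-C5. On the right B4 stands on C8, and the double bonds are C2-C5 and C3-C7. B4-C8 forms and B4-C2 breaks; C8-C3 and C7-C5 drop to single bonds, and C2-C5 and C3-C7 rise to double bonds.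

The forecaster reasoned that the empty orbital on boron could overlap with the double bonds of the ring. It reasoned that boron could then bridge the two carbons at the transition state, and that this should keep the barrier beneath that of a carbon or hydrogen shift. The two methoxy groups were expected to feed lone-pair density into the empty orbital and to push the barrier up somewhat. The forecaster concluded that the shift would still be facile. The forecaster judged that C2 and C8 were equivalent ring positions, and that the two sides would lie close in energy. A nearly symmetric and central transition state was expected, with boron roughly equidistant from both carbons. Each of the two partial bonds was expected to stretch beyond an ordinary boron-carbon single bond. The forecaster reasoned that the breaking bond would be a touch shorter than the forming bond, on the mistaken premise that the cyclopropyl group should slightly favour the product side; the two sides are mirror images, so it can favour neither.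

The calculation locates a saddle point with a single imaginary frequency of 431i cm-1, and the path runs in one stage. The bond that is lost is the natural place to begin. The optimised reactant has B4-C2 measuring 1.60 Å at the reactant end of the path, and the saddle point has B4-C2 measuring 1.81 Å at the transition state. The forecast of 2.02 Å for B4-C2 came out 0.21 Å too long. The new bond to boron is the next length to read. The optimised product has B4-C8 measuring 1.60 Å at the product end of the path, and the saddle point has B4-C8 measuring 1.80 Å at the transition state. The forecast of 2.08 Å for B4-C8 came out 0.28 Å too long. B4-C8 at the transition state, 1.80 Å, and B4-C2, 1.81 Å, are about the same.

The electronic side of the shift comes next. Here by bond order is meant the Wiberg bond order in the IAO basis, by charge the IAO charge, at B3LYP-D3(BJ)/def2-SVP. The migrating boron carries a charge of 0.50 e on B4 at the reactant end of the path and a charge of 0.50 e on B4 at the transition state. The calculation assigns a charge of -0.26 e on C2 at the reactant end of the path and a charge of -0.21 e on C2 at the transition state. For the other ring carbon it assigns a charge of -0.15 e on C8 at the reactant end of the path and a charge of -0.21 e on C8 at the transition state.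

At the saddle point the two bonds to boron appear as B4-C8 with a bond order of 0.50 and B4-C2 with a bond order of 0.49. Around C5 the ring has C2-C5 with a bond order of 1.31 and C7-C5 with a bond order of 1.41. Around C3 it has C3-C7 with a bond order of 1.42 and C8-C3 with a bond order of 1.30. B4-C8 stands at 54% of its change in bond order, and B4-C2 stands at 47% of its change in bond order. B4-C8 makes up 49% of the stretching of the two forming and breaking bonds in the imaginary mode, and B4-C2 makes up 51% of the stretching of the two forming and breaking bonds in the imaginary mode. On average the two forming and breaking bonds stand at 50% of their change in bond order at the transition state, with a synchronicity of 0.94 at the transition state. The blind forecast that the transition state would be central holds: the saddle point is central.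

What remains is the height of the climb. Barriers are counted from the reactant at its lowest located minimum; unless something else is named they are given in enthalpy, in the gas phase, at ωB97M-V/def2-TZVP//B3LYP-D3(BJ)/def2-SVP. Between the two sides the calculation has a reaction energy of 0.0 kcal/mol in enthalpy between the separate, relaxed molecules of the two sides at ωB97M-V/def2-TZVP//B3LYP-D3(BJ)/def2-SVP in the gas phase. Going from the gas phase to the SMD (solvation model based on density) continuum model of acetonitrile at B3LYP-D3(BJ)/def2-SVP, in electronic energy, moves the barrier, counted from the reactant at its lowest located minimum, by 0.1 kcal/mol, which counts as about the same. Going from the gas phase to the SMD (solvation model based on density) continuum model of toluene at B3LYP-D3(BJ)/def2-SVP, in electronic energy, moves the barrier, counted from the reactant at its lowest located minimum, by 0.2 kcal/mol, which counts as about the same. Now the height itself. On the geometries optimised at B3LYP-D3(BJ)/def2-SVP, the saddle point's and those of the minima on both sides, the barrier in enthalpy above the reactant at its lowest located minimum in the gas phase comes to 13.4 kcal/mol at B3LYP-D3(BJ)/def2-SVP, 14.7 kcal/mol at B3LYP/6-31G(d), 14.1 kcal/mol at B3LYP-D3(BJ)/6-31G(d), 11.7 kcal/mol at M06-2X/6-31G(d) and 13.8 kcal/mol at ωB97M-V/def2-TZVP. The blind forecast of 13.0 kcal/mol for the barrier in enthalpy above the reactant at its lowest located minimum at ωB97M-V/def2-TZVP//B3LYP-D3(BJ)/def2-SVP in the gas phase came out 0.8 kcal/mol too low, which counts as a hit.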